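Take the step as drawn, `CC[C:2]#[N+:9][S-:5].CN(C)C(=O)[C:6]#[N:8]>>CC[c:2]1[n:9][s:5][c:6](C(=O)N(C)C)[n:8]1`, and read off the groups at the reacting atoms: an ethyl group sits on C2, and the carbonyl carbon of a dimethylamide group sits on C6. As drawn, from left to right, this step is a 1,3-dipolar cycloaddition of a nitrile sulfide to a cyano group. What stands right next to those two carbons? On C2 it is the methylene end of the ethyl group; the carbonyl carbon on C6 carries a double-bonded oxygen and a nitrogen with two methyl groups.

Now you can go through the molecules. On the left you have `CC[C:2]#[N+:9][S-:5]`, with C2 triple-bonded to N9, which bears a positive formal charge, and with N9 joined to S5, which bears a negative one and has no other neighbour. Its partner `CN(C)C(=O)[C:6]#[N:8]` has C6 triple-bonded to N8, and N8 is a bare end of the chain. And on the right? You find `CCc1nsc(C(=O)N(C)C)n1`, a molecule with no formal charges. It holds a five-membered ring of two carbons, two nitrogens and one sulfur.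

Which bonds are new? C2-N8 forms, and S5-C6 forms. Which are gone? No atom leaves its partner: C2-N9 and N8-C6, both triple on the left, stand as ring bonds on the right.

By reaction energy is meant the difference between the separate, relaxed molecules of the two sides; all energies are electronic energies in the gas phase; both levels are run on one set of geometries, from B3LYP-D3(BJ)/def2-SVP. At B3LYP-D3(BJ)/def2-SVP this step's reaction energy is -55.9 kcal/mol; at ωB97M-V/def2-TZVP it is -59.4 kcal/mol: a shift of -3.5 kcal/mol. Over 68 counted steps of this class, the median shift is -6.1 kcal/mol and eight of ten fall between -7.8 kcal/mol and -3.8 kcal/mol; this step, not one of those counted, lies over that span. For a further step in this class, take 6.1 kcal/mol off the value at B3LYP-D3(BJ)/def2-SVP, and the result estimates that step's reaction energy at ωB97M-V/def2-TZVP, usually to within 2.3 kcal/mol, that span's farthest reach from its median; that margin is on the change of level alone. This step by the rule: -55.9 kcal/mol less 6.1 kcal/mol comes to -62.0 kcal/mol; the calculation at ωB97M-V/def2-TZVP has -59.4 kcal/mol, 2.6 kcal/mol away, outside the margin; if the 6.1 kcal/mol is left out, the gap comes to 3.5 kcal/mol.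

How often such an estimate holds was counted on some computed cases of the class; for further cases it may hold less often.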